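Which bonds have to be made and broken in `CN(C)C(=O)[C:4]1=[CH:9][CH2:5]C[CH2:3]1>>CN(C)C(=O)[C:4]1=[CH:3]C[CH:5]=[CH:9]1.[H][H]`? One bond forms, H5-H3, between two hydrogen atoms that sit on different carbons in the reactant. Two bonds break, H5-C5 and C3-H3. As drawn, from left to right, this step is a loss of dihydrogen from a five-membered ring (a 1,4-elimination across the ring).

What are the molecules on each side? The reactant, `CN(C)C(=O)C1=CCCC1`, is a ring of five carbon atoms with one carbon-carbon double bond and a dimethylamide group on one of the alkene carbons. The products are `CN(C)C(=O)C1=CCC=C1`, a ring of five carbon atoms with two carbon-carbon double bonds, and dihydrogen, `[H][H]`.

Where do the two hydrogen atoms come from? H3 sits on C3 and H5 sits on C5. Both carbons are methylene groups of the ring in the reactant, and each carries one further hydrogen that stays in place. C3 and C5 are joined in two ways: through one unlabelled methylene group on one side of the ring, and through C4 and C9 on the other. The unlabelled methylene group keeps both of its hydrogens and both of its ring bonds.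

What happens to the ring bonds? In the reactant the double bond lies between C4 and C9. C9-C4 drops to a single bond. C4-C3 rises to a double bond, and C5-C9 rises to a double bond. No bond of the ring forms or breaks as drawn, and all five ring atoms remain in the ring. The two double bonds of the diene product are joined through the single bond C9-C4.

What do the reacting atoms carry? C4 bears the dimethylamide group through its carbonyl carbon and has no hydrogen. Its ring neighbours are C3 and C9, which places the group directly next to C3, the carbon that carries H3. C9 stands between C4 and C5 and bears one hydrogen. C5, the carbon that carries H5, has C9 and the unlabelled methylene group as its ring neighbours. The amide nitrogen bears two methyl groups. The dimethylamide group stays on C4 from reactant to product, and C4 is an alkene carbon on both sides.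

How far have the changing bonds come at the saddle point, and where does that stand among steps of the same class?

Energies are electronic, at B3LYP-D3(BJ)/def2-SVP in the gas phase, counted from the minimum at the reactant end of the path; how far a bond has come means the share made of its change in Wiberg bond order between the path's two ends. 60.7 kcal/mol up to the saddle point, +31.4 kcal/mol from end to end of the path. The saddle point in numbers: H5-H3 0.98 Å (bond order 0.50), H5-C5 1.60 Å (bond order 0.37) and C3-H3 1.56 Å (bond order 0.39). The 128 steps of its class, computed alike, have a median of 47% for how far the three forming and breaking bonds have come at the saddle point, and eight of ten lie between 45% and 55%; here it is 56% on the mean: this step lies at the upper edge of that span, within a point of its end. Up to a reaction energy of +10.1 kcal/mol, their median, these steps make up the less uphill half, with saddle points at a median of 45%; the other half at 48%: in this class the bonds have come less far at the saddle points of the less uphill steps; this step is of the more uphill half. Beside two other classes computed alike, from the most downhill on, each with its median reaction energy and the median of how far the bonds have come at its saddle points: a 1,3-dipolar cycloaddition of an azomethine ylide to an alkene, 258 steps: -43.0 kcal/mol, 27%; a Claisen-type [3,3]-sigmatropic rearrangement of an allyl vinyl or allyl aryl ether, sulfide or amine, 2,117 steps: -16.3 kcal/mol, 44%; this step's class, 128 steps: +10.1 kcal/mol, 47%. Eight of ten or more of the steps of this step's class keep within 8 points of its median; allow for as much on a next step of the class; less far the less uphill that next step is.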